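Question: how high is the barrier of the hydrogen shift `COC(OC)[CH2:7]/[CH:1]=[CH:9]\[CH:5]=[CH2:6]>>COC(OC)/[CH:7]=[CH:1]\[CH:9]=[CH:5]/[CH3:6]`, and what do the different ways of quoting it give?

Read the structures as drawn. C7 is a saturated carbon that carries H7 and, next to it, the carbon with two methoxy groups. C7 is joined to C1, and the chain runs on through C9 and C5 to the terminal methylene carbon C6. In the step H7-C7 breaks and H7-C6 forms. C7-C1 rises to a double bond and C9-C5 rises to a double bond, while C1-C9 drops to a single bond and C5-C6 drops to a single bond. The product `[CH3:6]/[CH:5]=[CH:9]\[CH:1]=[CH:7]/C(OC)OC` has a methyl group at C6.

The forecaster reasoned that no ions or radicals form, so that the cost would lie in folding the diene and in stretching the bond from carbon to hydrogen. It thought that the oxygen lone pairs of the acetal group should weaken the breaking bond (a mistaken premise, since a saturated carbon separates the oxygens from C7) and so make the shift somewhat easier than in an unsubstituted parent. For the reaction energy the forecaster argued that the greater alkyl substitution of the product's alkenes should make it the more stable side, and it expected the two cis double bonds to take back part of that gain.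

For the energies, the level is ωB97M-V/def2-TZVP//B3LYP-D3(BJ)/def2-SVP in the gas phase and the energies are given in electronic energy, unless something else is named; a barrier is counted from the reactant at its lowest located minimum. The saddle point stands at a barrier of 40.6 kcal/mol in electronic energy above the reactant at its lowest located minimum at ωB97M-V/def2-TZVP//B3LYP-D3(BJ)/def2-SVP in the gas phase. The blind forecast of 34.0 kcal/mol for the barrier in electronic energy above the reactant at its lowest located minimum at ωB97M-V/def2-TZVP//B3LYP-D3(BJ)/def2-SVP in the gas phase was 6.6 kcal/mol too low. The two sides of the step are separated by a 1.3 kcal/mol reaction energy in electronic energy between the separate, relaxed molecules of the two sides at ωB97M-V/def2-TZVP//B3LYP-D3(BJ)/def2-SVP in the gas phase. On that quantity, the blind forecast of -3.0 kcal/mol for the reaction energy in electronic energy between the separate, relaxed molecules of the two sides at ωB97M-V/def2-TZVP//B3LYP-D3(BJ)/def2-SVP in the gas phase was 4.3 kcal/mol too low.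

Now the kind of energy. With the vibrational ground level included, the calculation has a barrier of 37.8 kcal/mol in electronic energy with zero-point energy above the reactant at its lowest located minimum at ωB97M-V/def2-TZVP//B3LYP-D3(BJ)/def2-SVP in the gas phase. The enthalpy of activation is the enthalpy of the saddle point minus that of the reactant, thermal terms included. Here it is a barrier of 37.1 kcal/mol in enthalpy above the reactant at its lowest located minimum at ωB97M-V/def2-TZVP//B3LYP-D3(BJ)/def2-SVP in the gas phase. The harmonic treatment leads to a barrier of 39.3 kcal/mol in free energy (harmonic, 1 atm) above the reactant at its lowest located minimum at ωB97M-V/def2-TZVP//B3LYP-D3(BJ)/def2-SVP in the gas phase. Treating the low modes separately and changing the standard state leaves a barrier of 38.8 kcal/mol in free energy (low modes after Grimme, 1 M) above the reactant at its lowest located minimum at ωB97M-V/def2-TZVP//B3LYP-D3(BJ)/def2-SVP in the gas phase.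

Next the level of theory: keeping the structures of the saddle point and of the minima on both sides as B3LYP-D3(BJ)/def2-SVP gave them, the barrier in electronic energy above the reactant at its lowest located minimum in the gas phase is 37.0 kcal/mol at B3LYP-D3(BJ)/def2-SVP, 40.6 kcal/mol at B3LYP/6-31G(d), 40.2 kcal/mol at ωB97X-D/6-311+G(d,p), 40.6 kcal/mol at ωB97X-D/def2-TZVP and 40.6 kcal/mol at ωB97M-V/def2-TZVP. Against the geometry's own level, going from B3LYP-D3(BJ)/def2-SVP to ωB97X-D/def2-TZVP//B3LYP-D3(BJ)/def2-SVP, in electronic energy in the gas phase, raises the barrier, counted from the reactant at its lowest located minimum, by 3.6 kcal/mol. Solvent models come at the end: going from the gas phase to the SMD (solvation model based on density) continuum model of acetonitrile at B3LYP-D3(BJ)/def2-SVP, in electronic energy, moves the barrier, counted from the reactant at its lowest located minimum, by 0.6 kcal/mol, which counts as about the same. For the other solvent, going from the gas phase to the SMD (solvation model based on density) continuum model of toluene at B3LYP-D3(BJ)/def2-SVP, in electronic energy, moves the barrier, counted from the reactant at its lowest located minimum, by 0.2 kcal/mol, which counts as about the same.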